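What could the forecaster see, and what was hidden? It saw the drawn structures, the list of bonds that change, and the method to be used. It saw no number. The reactant `C[CH:9]1[O:4][NH:6][CH:2](O)[CH2:8]1` is a five-membered ring in which O4 is joined to N6 and to C9, while C2 carries a hydroxyl group and C9 a methyl group. The products are `[H]/[O+]=[CH:2]\[NH:6][O-:4]` and `C[CH:9]=[CH2:8]`. To get from one side to the other, C9-O4 breaks and C2-C8 breaks, the bond from C2 to its hydroxyl oxygen rises to a double bond, and C9-C8 rises to a double bond in the alkene that departs.

What did the forecaster make of this? The forecaster reasoned that a positive charge developing at C2 would be steadied by the lone pairs of the neighbouring oxygen and nitrogen, so that C2-C8 should be cheap to stretch. It reasoned that cleaving C9-O4 would leave a bare negative oxygen, so that this bond should stay the more compact of the two at the saddle point. On the energy, the forecaster argued that the loss of two sigma bonds and a charge-separated fragment should put the products above the neutral ring. From that climb it expected a high barrier. It also expected a transition state shifted toward the products, with the ring largely opened.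

What has to be known first? The starting geometry. The calculation gives C9-O4 at 1.45 Å at the reactant end of the path and C2-C8 at 1.53 Å. How long is the carbon-oxygen contact at the saddle point? The calculation gives C9-O4 at 2.18 Å at the transition state; the forecast of 2.02 Å for C9-O4 is 0.16 Å shorter than the calculated value. And the carbon-carbon contact? Here the calculation gives C2-C8 at 2.14 Å; the forecast of 2.30 Å for C2-C8 is 0.16 Å longer than the calculated value.

Is this stationary point a true saddle point? The calculation gives a single imaginary frequency of 432i cm-1, and the path runs in one stage. What moves in that mode? According to the calculation, of the stretching of the two breaking bonds in the imaginary mode, C2-C8 makes up 66%.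

Lengths alone do not tell how much bonding remains, and that question needs a definition: by bond order is meant the Wiberg bond order in the IAO basis, by charge the IAO charge, at B3LYP-D3(BJ)/def2-SVP. The calculation then gives a bond order of 0.32 for C9-O4 at the transition state and a bond order of 0.39 for C2-C8. What of the bond that becomes the alkene? The calculation gives a bond order of 1.52 for C9-C8. The link from C2 to N6 is drawn single on both sides, and for it the calculation gives a bond order of 1.28 for C2-N6. Does the oxygen take up charge? The calculation gives a charge of -0.34 e on O4 at the reactant end of the path and a charge of -0.48 e on O4 at the transition state.

How far along the path does all this place the saddle point? By the calculation, on average the two breaking bonds stand at 63% of their change in bond order. On the position: the blind forecast that the transition state would be late holds: the saddle point is late.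

There remains the question of height, and an energy means nothing until its convention is fixed: the level is M06-2X/def2-TZVP//B3LYP-D3(BJ)/def2-SVP in the gas phase and the energies are given in electronic energy, unless something else is named; a barrier is counted from the minimum at the reactant end of the path. Where do the products lie? The calculation gives a reaction energy of 28.6 kcal/mol in electronic energy between the minima at the two ends of the path at M06-2X/def2-TZVP//B3LYP-D3(BJ)/def2-SVP in the gas phase. And the climb to the saddle point? The calculation gives a 48.5 kcal/mol barrier in electronic energy above the minimum at the reactant end of the path at M06-2X/def2-TZVP//B3LYP-D3(BJ)/def2-SVP in the gas phase. On that number: the blind forecast of 43.0 kcal/mol for the barrier in electronic energy above the minimum at the reactant end of the path at M06-2X/def2-TZVP//B3LYP-D3(BJ)/def2-SVP in the gas phase lies 5.5 kcal/mol under the calculated value.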